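At the reactant end of the path, before any bond has started to change, the two partners are separate molecules, and the step reads `c1ccc([N+:1](=[CH2:4])[O-:3])cc1.CC/[CH:7]=[CH:8]/C=O>>CC[C@@H:7]1[O:3][N:1](c2ccccc2)[CH2:4][C@H:8]1C=O`. The step drawn here, read from left to right, is a 1,3-dipolar cycloaddition of a nitrone to an alkene.

The nitrone carries its reacting atoms in a row of three: C4, N1 and O3. C4 is a methylene end, bearing two hydrogens and doubly bonded to N1. N1 bears the formal positive charge and, as its third substituent, a phenyl group attached through a ring carbon. O3 is singly bonded to N1, bears the formal negative charge and has no other neighbour. The alkene carries its reacting atoms in the double bond C8-C7. C7 bears one hydrogen and an ethyl group. C8 bears one hydrogen and a formyl group, whose carbonyl carbon is bonded directly to C8. The ethyl and formyl groups are drawn on opposite sides of that double bond.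

Two new bonds join the molecules. C4-C8 forms between the methylene end and the carbon bearing the formyl group. O3-C7 forms between the oxygen and the carbon bearing the ethyl group. C4-N1 drops to a single bond, and C8-C7 drops to a single bond. N1-O3 is drawn as a single bond on both sides of the reaction. The phenyl, ethyl and formyl groups appear unchanged in the product, and the formal charges of the nitrone are gone from it.

The drawn product holds a five-membered ring that runs from O3 to N1, on to C4, C8 and C7, and back to O3. In this ring N1 has three single bonds, to O3, to C4 and to the phenyl group. C4 is now a ring methylene between N1 and C8. C8 keeps the formyl group, C7 keeps the ethyl group, and each of these two ring carbons is drawn as a stereocentre. At the saddle point the reacting atoms form a ring of five atoms, and the shape there is endo, with the formyl group s-cis to the reacting double bond C8-C7.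

A bond's progress is the share made of its change in Wiberg bond order from end to end of the path; the energies, electronic, in the gas phase, at B3LYP-D3(BJ)/def2-SVP, count from the complex of the two partners. This step's barrier is 7.0 kcal/mol and its reaction energy -24.9 kcal/mol. The saddle point has C4-C8 at 2.29 Å (bond order 0.31) and O3-C7 at 1.99 Å (bond order 0.40). 36%: so far, on the mean, the two forming bonds have come at the saddle point; over 415 steps of the class, computed alike, the median is 39%, and the middle eight tenths run from 30% to 42%: this step lies inside that span. Cut in two at their median reaction energy, -20.9 kcal/mol, these steps part so: the more downhill half has its saddle points at a median of 37%, the other half at 41%: in this class the bonds have come less far at the saddle points of the more downhill steps; this step is of the more downhill half. Its class beside two others computed alike, in the order of their median reaction energies; each gives that median and the median of how far the bonds have come at the saddle points: 123 steps of the kind a 1,3-dipolar cycloaddition of an azomethine ylide to an alkyne: -67.2 kcal/mol, 21%; this step's own class, 415 steps: -20.9 kcal/mol, 39%; 45 steps of the kind a loss of dihydrogen from a cyclohexa-1,4-diene to an arene: -3.4 kcal/mol, 47%. In this step's class the bonds have come within 9 points of the class's median in eight of ten or more of the steps: so much to allow for on a next step of the class; less far the more downhill that next step is.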